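Four paths lead from the same two molecules to a ring product: how high is the barrier on each, and what sets their transition states apart?

All four paths start from the dipole `C=C/[CH:1]=[N+:2](\C)[CH2-:8]` and the alkene `C/[CH:6]=[CH:9]\CC#N`. In the dipole, C1 carries the vinyl group, the middle atom N2 carries a methyl group and C8 is the methylene end. In the alkene, C6 carries a methyl group and C9 carries a cyanomethyl group. Each path closes a ring of five atoms: C1, N2, C8 and the two alkene carbons. Two new bonds form on every path, C1-N2 drops to a single bond, and C6-C9 drops to a single bond.

The paths part in two ways. One is which alkene carbon meets which end of the dipole. On path 4 and path 3, C1-C9 and C8-C6 form, as in `C=C/[CH:1]=[N+:2](\C)[CH2-:8].C/[CH:6]=[CH:9]\CC#N>>C=C[C@H:1]1[N:2](C)[CH2:8][C@H:6](C)[C@@H:9]1CC#N`. On path 1 and path 2, C1-C6 and C8-C9 form, as in `C=C/[CH:1]=[N+:2](\C)[CH2-:8].C/[CH:6]=[CH:9]\CC#N>>C=C[C@H:1]1[N:2](C)[CH2:8][C@@H:9](CC#N)[C@H:6]1C`. The other is the name that each path goes by. Path 4 is exo and leads to `C=C[C@@H]1[C@@H](CC#N)[C@@H](C)CN1C`; path 3 is endo and leads to `C=C[C@H]1[C@@H](CC#N)[C@@H](C)CN1C`. Path 1 is endo and leads to `C=C[C@@H]1[C@H](C)[C@H](CC#N)CN1C`; path 2 is exo and leads to `C=C[C@H]1[C@H](C)[C@H](CC#N)CN1C`.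

How far have the new bonds come at each transition state, and which barrier belongs to which path? For the first question, bond orders are Wiberg bond orders in the IAO basis, at B3LYP-D3(BJ)/def2-SVP. Start with path 4: C1-C9 stands at 20% of its change in bond order at the transition state of path 4, and C8-C6 stands at 27% of its change in bond order. On average the two forming bonds stand at 23% of their change in bond order. Path 3 makes the same two bonds: C1-C9 stands at 23% of its change in bond order at the transition state of path 3, and C8-C6 stands at 32% of its change in bond order. On average the two forming bonds stand at 27% of their change in bond order. Path 1 makes the other pair of bonds: C1-C6 stands at 26% of its change in bond order at the transition state of path 1, and C8-C9 stands at 30% of its change in bond order. On average the two forming bonds stand at 28% of their change in bond order. Path 2 makes that pair too: C1-C6 stands at 23% of its change in bond order at the transition state of path 2, and C8-C9 stands at 28% of its change in bond order. On average the two forming bonds stand at 25% of their change in bond order.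

Now the energies. Unless something else is named, an energy here is an electronic energy at ωB97M-V/def2-TZVP on geometries from B3LYP-D3(BJ)/def2-SVP in the gas phase and a barrier is counted from the separated molecules. In the calculation, in rising order of the barrier in electronic energy above the separated molecules at ωB97M-V/def2-TZVP//B3LYP-D3(BJ)/def2-SVP in the gas phase: path 2, -1.8 kcal/mol, and path 4, -1.7 kcal/mol, and path 3, -1.5 kcal/mol, and path 1, -1.1 kcal/mol, about the same. Across the four paths it shows a range of 0.7 kcal/mol between the lowest and the highest value of the barrier in electronic energy above the separated molecules at ωB97M-V/def2-TZVP//B3LYP-D3(BJ)/def2-SVP in the gas phase in the series. Now set path 2 beside path 4: the barrier in electronic energy above the separated molecules at ωB97M-V/def2-TZVP//B3LYP-D3(BJ)/def2-SVP in the gas phase of path 4 and that of path 2 lie 0.1 kcal/mol apart, which counts as about the same. Path 2 and path 4 lie too close to name a winner. Beside path 3, the barrier in electronic energy above the separated molecules at ωB97M-V/def2-TZVP//B3LYP-D3(BJ)/def2-SVP in the gas phase of path 2 and that of path 3 lie 0.3 kcal/mol apart, which counts as about the same. Beside path 1, the barrier in electronic energy above the separated molecules at ωB97M-V/def2-TZVP//B3LYP-D3(BJ)/def2-SVP in the gas phase of path 2 and that of path 1 lie 0.7 kcal/mol apart, which counts as about the same.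

What sets the transition states apart? Begin with where they stand on the path: the transition state is early in all four paths. How evenly do the two new bonds grow on each path? In rising order of the synchronicity at the transition state: path 3, 0.82, and path 4, 0.85, about the same; path 2, 0.91, and path 1, 0.93, about the same. Look at the pair C1-C6 and C8-C9: C8-C9 and C1-C6 are about equally far along at the transition state of path 1, and C8-C9 and C1-C6 are about equally far along at the transition state of path 2.

What reaction energy goes with each ring? For `C=C[C@@H]1[C@@H](CC#N)[C@@H](C)CN1C` the calculation has a reaction energy on path 4 of -71.3 kcal/mol in electronic energy between the separate, relaxed molecules of the two sides at ωB97M-V/def2-TZVP//B3LYP-D3(BJ)/def2-SVP in the gas phase. The ring `C=C[C@H]1[C@@H](CC#N)[C@@H](C)CN1C` comes to a reaction energy on path 3 of -69.9 kcal/mol in electronic energy between the separate, relaxed molecules of the two sides at ωB97M-V/def2-TZVP//B3LYP-D3(BJ)/def2-SVP in the gas phase. The ring `C=C[C@@H]1[C@H](C)[C@H](CC#N)CN1C` comes to a reaction energy on path 1 of -70.0 kcal/mol in electronic energy between the separate, relaxed molecules of the two sides at ωB97M-V/def2-TZVP//B3LYP-D3(BJ)/def2-SVP in the gas phase. The ring `C=C[C@H]1[C@H](C)[C@H](CC#N)CN1C` comes to a reaction energy on path 2 of -70.8 kcal/mol in electronic energy between the separate, relaxed molecules of the two sides at ωB97M-V/def2-TZVP//B3LYP-D3(BJ)/def2-SVP in the gas phase.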